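For the step `O=[N+]([O-])c1ccccc1[C:3]1=[CH:2][C:9](=[O:7])[C:4](=[O:8])[O:1]1>>O=[N+]([O-])c1ccccc1[C:3]([CH:2]=[C:9]=[O:7])=[O:1].[C-:4]#[O+:8]`, how high is the barrier at each of four levels of theory, and how far does the number differ from level to level?

The bonds that have to break are O1-C4 and C4-C9, and no bond has to be made between atoms that start apart. The reactant as drawn holds a five-membered ring, with a nitrophenyl group on C3. Once both bonds are gone, C4 leaves with O8 as carbon monoxide, with C4-O8 rising to a triple bond. In the open chain that stays behind, O1-C3 rises to a double bond, C9-C2 rises to a double bond and C2-C3 drops to a single bond. As drawn, from left to right, this step is a loss of carbon monoxide from a furan-2,3-dione to an alpha-oxoketene.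

The saddle point and the minima on both sides were optimised at B3LYP-D3(BJ)/def2-SVP in the gas phase, and every other level here is a single point on those geometries. How high is the saddle point at the geometries' own level? What do the single points give on the same structures?

Unless something else is named, an energy here is an electronic energy at B3LYP-D3(BJ)/def2-SVP in the gas phase and a barrier is counted from the reactant at its lowest located minimum. The step has a barrier of 26.4 kcal/mol at B3LYP-D3(BJ)/def2-SVP in the gas phase, in electronic energy, above the reactant at its lowest located minimum. Turning to the single points, the calculation gives a barrier of 26.2 kcal/mol at M06-2X/6-311+G(d,p)//B3LYP-D3(BJ)/def2-SVP in the gas phase, in electronic energy, above the reactant at its lowest located minimum. Next comes a barrier of 26.1 kcal/mol at ωB97M-V/def2-TZVP//B3LYP-D3(BJ)/def2-SVP in the gas phase, in electronic energy, above the reactant at its lowest located minimum. The remaining single point has a barrier of 27.6 kcal/mol at ωB97X-D/def2-TZVP//B3LYP-D3(BJ)/def2-SVP in the gas phase, in electronic energy, above the reactant at its lowest located minimum.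

What separates the two sides of the reaction at these levels? The step comes with a reaction energy of 20.3 kcal/mol at B3LYP-D3(BJ)/def2-SVP in the gas phase, in electronic energy, between the separate, relaxed molecules of the two sides. The first single point yields a reaction energy of 11.9 kcal/mol at M06-2X/6-311+G(d,p)//B3LYP-D3(BJ)/def2-SVP in the gas phase, in electronic energy, between the separate, relaxed molecules of the two sides. The second yields a reaction energy of 12.5 kcal/mol at ωB97M-V/def2-TZVP//B3LYP-D3(BJ)/def2-SVP in the gas phase, in electronic energy, between the separate, relaxed molecules of the two sides. The third yields a reaction energy of 14.2 kcal/mol at ωB97X-D/def2-TZVP//B3LYP-D3(BJ)/def2-SVP in the gas phase, in electronic energy, between the separate, relaxed molecules of the two sides.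

How great is the shift in the barrier, level by level, against the level of the geometries? For the first single point, going from B3LYP-D3(BJ)/def2-SVP to M06-2X/6-311+G(d,p)//B3LYP-D3(BJ)/def2-SVP, in electronic energy in the gas phase, moves the barrier, counted from the reactant at its lowest located minimum, by 0.2 kcal/mol: the two values count as about the same. For the second, going from B3LYP-D3(BJ)/def2-SVP to ωB97M-V/def2-TZVP//B3LYP-D3(BJ)/def2-SVP, in electronic energy in the gas phase, moves the barrier, counted from the reactant at its lowest located minimum, by 0.3 kcal/mol: the two values count as about the same. For the third, going from B3LYP-D3(BJ)/def2-SVP to ωB97X-D/def2-TZVP//B3LYP-D3(BJ)/def2-SVP, in electronic energy in the gas phase, raises the barrier, counted from the reactant at its lowest located minimum, by 1.2 kcal/mol.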